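At the reactant end of the path, before any bond has started to change, there are two separate molecules. One is the diazo compound `O=S(=O)(c1ccccc1)[CH:5]=[N+:9]=[N-:4]`, the other is the alkyne `FC(F)(F)[C:1]#[CH:7]`. The step as a whole is drawn as `O=S(=O)(c1ccccc1)[CH:5]=[N+:9]=[N-:4].FC(F)(F)[C:1]#[CH:7]>>O=S(=O)(c1ccccc1)[C@H:5]1[N:9]=[N:4][CH:7]=[C:1]1C(F)(F)F`, and its product is the single ring compound `O=S(=O)(c1ccccc1)[C@H:5]1[N:9]=[N:4][CH:7]=[C:1]1C(F)(F)F`. The step drawn here, read from left to right, is a 1,3-dipolar cycloaddition of a diazo compound to an alkyne.

Take the diazo compound atom by atom. C5 is the carbon of the diazo unit, and it carries one hydrogen and the sulfur of a phenylsulfonyl group. That sulfur holds two oxygens by double bonds and also bears a phenyl ring. C5 is double-bonded to N9, which bears the formal positive charge, and N9 is double-bonded to N4, the terminal nitrogen, which bears the formal negative charge. In the alkyne, a triple bond joins C1 and C7. C1 carries a trifluoromethyl group and C7 carries one hydrogen, so the two ends of the triple bond are differently substituted.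

Two bonds form, and each joins an end of the diazo unit to an end of the alkyne. C5-C1 is a new bond between the carbon bearing the phenylsulfonyl group and the carbon bearing the trifluoromethyl group. N4-C7 is a new bond between the terminal nitrogen and the carbon bearing the hydrogen. No bond is drawn as breaking. C5-N9 drops to a single bond, and C1-C7, triple in the alkyne, is drawn double in the product. N4-N9 stands as a double bond in both drawings, and the product carries neither formal charge.

In the product, C5, N9, N4, C7 and C1 make up a five-membered ring. C5 there has four single bonds, to hydrogen, sulfur, N9 and C1, and it is drawn as a stereocentre. The carbon bearing the trifluoromethyl group stands next to the carbon bearing the phenylsulfonyl group in that ring. At the saddle point the reacting atoms form a ring of five atoms. How far have C5-C1 and N4-C7 come at that point?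

Counted from the complex of the two partners, the energies are electronic, at B3LYP-D3(BJ)/def2-SVP in the gas phase; how far a bond has come is measured by the share made of its change in Wiberg bond order from end to end of the path. The barrier comes to 16.9 kcal/mol, the reaction energy to -48.9 kcal/mol. The saddle point in numbers: C5-C1 2.22 Å (bond order 0.32) and N4-C7 2.30 Å (bond order 0.27). The 277 steps of its class, computed alike, have a median of 26% for how far the two forming bonds have come at the saddle point, and eight of ten lie between 23% and 29%; here it is 27% on the mean: this step lies inside that span. Up to a reaction energy of -44.4 kcal/mol, their median, these steps make up the more downhill half, with saddle points at a median of 25%; the other half at 28%: in this class the bonds have come less far at the saddle points of the more downhill steps; this step is of the more downhill half. Its class beside two others computed alike, in the order of their median reaction energies; each gives that median and the median of how far the bonds have come at the saddle points: this step's class, 277 steps: -44.4 kcal/mol, 26%; a 1,3-dipolar cycloaddition of a nitrile oxide to an alkene, 1,493 steps: -34.6 kcal/mol, 26%; a [1,7]-sigmatropic hydrogen shift, 381 steps: -0.7 kcal/mol, 50%. Within 3 points of the median of this step's class: there lie eight of ten or more of its steps, and so much a next step of the class has to allow for; less far the more downhill that next step is. At the more reliable ωB97M-V/def2-TZVP the median reaction energy for the 1,3-dipolar cycloaddition of a nitrile oxide to an alkene would be about -45 kcal/mol in place of -34.6 kcal/mol.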